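`CN(C)/[CH:5]=[CH:8]/[O:7][CH2:1]/[CH:9]=[CH:2]\C`

Six atoms carry all the change, so I trace them as a loop: C5, C8, O7, C1, C9, C2. In the reactant `CN(C)/[CH:5]=[CH:8]/[O:7][CH2:1]/[CH:9]=[CH:2]\C` they make an open chain. C5 holds the dimethylamino group and is doubly bonded to C8. C8 is joined to O7, and O7 to the methylene carbon C1. C1 is joined to C9, and C9 is doubly bonded to C2, which bears a methyl group.

I go to the product `CN(C)[C@H:5]([C@H:2](C)[CH:9]=[CH2:1])[CH:8]=[O:7]` and compare. C5-C2 is the new bond. O7-C1 breaks. C8-O7 rises to a double bond, giving the aldehyde. C1-C9 rises to a double bond, giving the terminal vinyl group. C5-C8 drops to a single bond. C9-C2 drops to a single bond. One bond forms, one breaks, four change order. C5 and C2 both become stereocentres.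

At the saddle point the reacting atoms form a ring of six atoms, and its shape is a chair. That much I fix. Now the energies. A word on the convention: what follows is electronic energy at B3LYP-D3(BJ)/def2-SVP in the gas phase wherever nothing else is named, with each barrier counted from the reactant at its lowest located minimum.

How high is the climb to that chair? The optimised structures yield a 22.4 kcal/mol barrier in electronic energy above the reactant at its lowest located minimum at B3LYP-D3(BJ)/def2-SVP in the gas phase. And where does the product lie? I note a reaction energy in electronic energy between the separate, relaxed molecules of the two sides at B3LYP-D3(BJ)/def2-SVP in the gas phase that comes to -13.0 kcal/mol.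

What do the other levels say of this same step? I take the two in the order of their basis sets. Single points bring a 29.8 kcal/mol barrier in electronic energy above the reactant at its lowest located minimum at M06-2X/6-311+G(d,p)//B3LYP-D3(BJ)/def2-SVP in the gas phase. Against the starting level, in electronic energy in the gas phase, the change from B3LYP-D3(BJ)/def2-SVP to M06-2X/6-311+G(d,p)//B3LYP-D3(BJ)/def2-SVP raises the barrier, counted from the reactant at its lowest located minimum, by 7.5 kcal/mol. For the two sides I find a reaction energy in electronic energy between the separate, relaxed molecules of the two sides at M06-2X/6-311+G(d,p)//B3LYP-D3(BJ)/def2-SVP in the gas phase that comes to -14.8 kcal/mol.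

On to the remaining level. Here the calculation gives a 31.3 kcal/mol barrier in electronic energy above the reactant at its lowest located minimum at M06-2X/def2-TZVP//B3LYP-D3(BJ)/def2-SVP in the gas phase. Beside it stands a reaction energy in electronic energy between the separate, relaxed molecules of the two sides at M06-2X/def2-TZVP//B3LYP-D3(BJ)/def2-SVP in the gas phase that comes to -12.4 kcal/mol. As for the shift, in electronic energy in the gas phase, the change from B3LYP-D3(BJ)/def2-SVP to M06-2X/def2-TZVP//B3LYP-D3(BJ)/def2-SVP raises the barrier, counted from the reactant at its lowest located minimum, by 8.9 kcal/mol.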